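On seeing `N/N=[N+:4](/[O-:7])[CH2:6]O` beside `N/N=[N:4]/[O:7][CH2:6]O`, the forecaster thought of an intramolecular shift of the hydroxymethyl carbon from nitrogen to the neighbouring oxygen. The drawn structures show what is involved. In the reactant C6 is bonded to N4, which carries a formal positive charge, and O7 on the same nitrogen carries a formal negative charge. In the product C6 is bonded to O7, and neither atom carries a formal charge. C6-N4 breaks and C6-O7 forms, and the three reacting atoms make a three-membered ring at the saddle point.

The forecaster reasoned that a plain alkyl group would migrate only at a high cost. It reasoned that the migrating carbon would have to give up electron density within a small ring. The hydroxyl group on the migrating carbon was expected to donate into the emptying orbital there, so that the carbon could loosen both partial bonds. The forecaster argued that the amino group on the remote nitrogen would push electron density toward the nitrogen-oxygen unit, which should help the oxygen to engage the carbon. The two effects were expected to bring the barrier below that of an unsubstituted case. For the geometry, the forecaster pictured a cation-like carbon bridging nitrogen and oxygen, with both partial bonds expected to be stretched and the one to oxygen expected to be the longer. The forecaster judged that the ring would force the two partial bonds to be alike, so it guessed a central transition state.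

Set against this stands the geometry of the saddle point, where the calculation gives lengths of 2.18 Å for C6-O7 and 2.18 Å for C6-N4 at the transition state. A word on definitions comes before the electronic description: bond orders are Wiberg bond orders in the IAO basis and charges are IAO charges, at B3LYP-D3(BJ)/def2-SVP on the data set's geometries. The carbon has a C6-O7 bond order of 0.26 at the transition state and a C6-N4 bond order of 0.24. Between nitrogen and oxygen the calculation gives an O7-N4 bond order of 1.19. On how far each bond has changed: C6-O7 has made 21% of its change in bond order, and C6-N4 has made 73% of its change in bond order. The comparison of the two is this: C6-N4 is further along than C6-O7 at the transition state. For both bonds, the two forming and breaking bonds have made 47% of their change in bond order on average at the transition state. The charges give C6 with a charge of 0.13 e, N4 with a charge of 0.03 e and O7 with a charge of -0.51 e.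

The energies need a convention: unless something else is named, an energy here is an electronic energy at B3LYP-D3/TZVP in the gas phase, and a barrier is counted from the reactant as the data set optimised it on its own. The saddle point and the energies, at B3LYP-D3/TZVP, come from the RGD1 data set, which assigned the saddle point to this reaction with a trained classifier and reports no path followed from it at a DFT level; ours, on the data set's geometries, are the bond orders and charges, at B3LYP-D3(BJ)/def2-SVP. For the forward direction the calculation gives a barrier in electronic energy at B3LYP-D3/TZVP in the gas phase (above the reactant as the data set optimised it on its own) that comes to 49.4 kcal/mol. Between the two sides it gives a reaction energy in electronic energy at B3LYP-D3/TZVP in the gas phase (between the molecules of the two sides, each as the data set optimised it on its own) that comes to -13.1 kcal/mol. For the back reaction it gives a reverse barrier in electronic energy at B3LYP-D3/TZVP in the gas phase (above the product as the data set optimised it on its own) that comes to 62.4 kcal/mol.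

The verdicts can be taken item by item. On the forming bond: the blind forecast of 1.98 Å for C6-O7 at the transition state came out 0.20 Å too short. On the breaking bond: the forecast of 1.92 Å for C6-N4 came out 0.26 Å too short. On the position of the saddle point: the blind forecast that the transition state would be central holds: the saddle point is central. On the height of the barrier: the blind forecast of 31.0 kcal/mol for the barrier in electronic energy at B3LYP-D3/TZVP in the gas phase (above the reactant as the data set optimised it on its own) came out 18.4 kcal/mol too low.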